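The step is drawn as `C/[N+:7]([O-:8])=[CH:3]/c1cccs1.O=C[CH:6]=[CH2:4]>>C[N:7]1[O:8][C@@H:6](C=O)[CH2:4][C@@H:3]1c1cccs1`. In the nitrone, C3 carries a thiophene ring and one hydrogen, while N7 carries a methyl group and O8, with a formal positive charge on N7 and a formal negative charge on O8. In the alkene, C6 bears a formyl group and C4 is a methylene end. On the right of the arrow, C3-C4 and O8-C6 are new bonds, and they close a five-membered ring of C3, C4, C6, O8 and N7. C3-N7 drops to a single bond, and C4-C6 drops to a single bond. The step drawn here, read from left to right, is a 1,3-dipolar cycloaddition of a nitrone to an alkene. The saddle point treated here is endo, with the formyl group as the reference group, and s-cis.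

How high is the barrier of this step, and which number does each kind of energy assign to it? How far does that number move with the level of theory and with a continuum solvent? The level is ωB97M-V/def2-TZVP//B3LYP-D3(BJ)/def2-SVP in the gas phase, the energies are given in electronic energy and a barrier is counted from the complex of the two partners, unless something else is named. For this saddle point the calculation gives a barrier that comes to 19.2 kcal/mol in electronic energy above the complex of the two partners at ωB97M-V/def2-TZVP//B3LYP-D3(BJ)/def2-SVP in the gas phase.

Zero-point energy is the vibrational energy that a molecule retains even in its lowest vibrational state. With this term included, the step shows a barrier that comes to 19.6 kcal/mol in electronic energy with zero-point energy above the complex of the two partners at ωB97M-V/def2-TZVP//B3LYP-D3(BJ)/def2-SVP in the gas phase. Enthalpy comes next, with a barrier that comes to 18.6 kcal/mol in enthalpy above the complex of the two partners at ωB97M-V/def2-TZVP//B3LYP-D3(BJ)/def2-SVP in the gas phase. The step then has a barrier that comes to 21.7 kcal/mol in free energy (harmonic, 1 atm) above the complex of the two partners at ωB97M-V/def2-TZVP//B3LYP-D3(BJ)/def2-SVP in the gas phase. The low-mode treatment leads to a barrier that comes to 20.9 kcal/mol in free energy (low modes after Grimme, 1 atm) above the complex of the two partners at ωB97M-V/def2-TZVP//B3LYP-D3(BJ)/def2-SVP in the gas phase. The other standard state stands beside these with a barrier that comes to 21.7 kcal/mol in free energy (harmonic, 1 M) above the complex of the two partners at ωB97M-V/def2-TZVP//B3LYP-D3(BJ)/def2-SVP in the gas phase. Its low-mode counterpart is a barrier that comes to 20.9 kcal/mol in free energy (low modes after Grimme, 1 M) above the complex of the two partners at ωB97M-V/def2-TZVP//B3LYP-D3(BJ)/def2-SVP in the gas phase.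

What happens when the geometries stay fixed and the method changes? On the geometries optimised at B3LYP-D3(BJ)/def2-SVP, the saddle point's and those of the minima on both sides, the barrier in electronic energy above the complex of the two partners in the gas phase comes to 16.7 kcal/mol at B3LYP-D3(BJ)/def2-SVP, 18.6 kcal/mol at ωB97X-D/6-311+G(d,p), 16.9 kcal/mol at ωB97X-D/def2-SVP, 20.0 kcal/mol at ωB97X-D/def2-TZVP and 19.2 kcal/mol at ωB97M-V/def2-TZVP. Set against the geometry's own level, from B3LYP-D3(BJ)/def2-SVP to ωB97X-D/def2-SVP//B3LYP-D3(BJ)/def2-SVP the barrier, counted from the complex of the two partners, moves by 0.2 kcal/mol: the two values count as about the same; both barriers are in electronic energy in the gas phase. In the same way, from B3LYP-D3(BJ)/def2-SVP to ωB97X-D/6-311+G(d,p)//B3LYP-D3(BJ)/def2-SVP the barrier, counted from the complex of the two partners, rises by 1.9 kcal/mol; both barriers are in electronic energy in the gas phase. Likewise, from B3LYP-D3(BJ)/def2-SVP to ωB97X-D/def2-TZVP//B3LYP-D3(BJ)/def2-SVP the barrier, counted from the complex of the two partners, rises by 3.3 kcal/mol; both barriers are in electronic energy in the gas phase.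

What happens to the barrier once a continuum model surrounds the reacting pair? For one solvent, at B3LYP-D3(BJ)/def2-SVP, in electronic energy, a conductor-like polarizable continuum model of acetonitrile in place of the gas phase moves the barrier, counted from the complex of the two partners, by 0.6 kcal/mol: the two values count as about the same, and at B3LYP-D3(BJ)/def2-SVP, in electronic energy, the SMD (solvation model based on density) continuum model of acetonitrile in place of the gas phase moves the barrier, counted from the complex of the two partners, by 0.2 kcal/mol: the two values count as about the same. For a second solvent, at B3LYP-D3(BJ)/def2-SVP, in electronic energy, a conductor-like polarizable continuum model of toluene in place of the gas phase moves the barrier, counted from the complex of the two partners, by 0.3 kcal/mol: the two values count as about the same, and at B3LYP-D3(BJ)/def2-SVP, in electronic energy, the SMD (solvation model based on density) continuum model of toluene in place of the gas phase moves the barrier, counted from the complex of the two partners, by 0.2 kcal/mol: the two values count as about the same.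

Where does the step lead? The path has a reaction energy of -7.6 kcal/mol in electronic energy between the minima at the two ends of the path at B3LYP-D3(BJ)/def2-SVP in the gas phase. It also has a reaction energy of -17.9 kcal/mol in electronic energy between the minima at the two ends of the path at ωB97M-V/def2-TZVP//B3LYP-D3(BJ)/def2-SVP in the gas phase.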